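`N#Cc1cccc([N:6]=[N+:5]=[N-:7])c1.C[C:1]#[CH:2]`

The bonds that have to be made are N6-C1 and N7-C2, in the reaction `N#Cc1cccc([N:6]=[N+:5]=[N-:7])c1.C[C:1]#[CH:2]>>C[c:1]1[n:6](-c2cccc(C#N)c2)[n:5][n:7][cH:2]1`. The step drawn here, read from left to right, is a 1,3-dipolar cycloaddition of an azide to an alkyne. The drawing marks no bond as broken: the three nitrogen atoms of the azide stay linked in the chain N6, N5, N7, and C1 stays joined to C2.

Read the two reactants atom by atom. In `N#Cc1cccc([N:6]=[N+:5]=[N-:7])c1`, N6 carries the benzene ring, which also bears a cyano group in the meta position; N5 is the central nitrogen with the formal positive charge, and N7 is the terminal nitrogen with the formal negative charge. In `C[C:1]#[CH:2]`, C1 carries the methyl group and C2 carries the hydrogen atom at the end of the triple bond.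

The labelled product `C[c:1]1[n:6](-c2cccc(C#N)c2)[n:5][n:7][cH:2]1` shows what the new bonds close: a ring of five atoms, running N6, N5, N7, C2, C1 and back to N6. In that ring N6 keeps the benzene ring and C1 keeps the methyl group, so these two substituents stand on neighbouring ring atoms, while C2 keeps its hydrogen atom and N5 and N7 carry no substituent. The structures alone leave open the energy along the way and the position of the saddle point.

For the numbers that come, the level is B3LYP-D3(BJ)/def2-SVP in the gas phase and the energies are given in electronic energy, unless something else is named; a barrier is counted from the complex of the two partners. The charges are IAO charges and the bond orders are of Wiberg's kind, in the IAO basis.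

Look at the pairs N6 with C1 and N7 with C2. In the calculation, at 25% of the stretch of the path in which the bonds change the electronic energy at B3LYP-D3(BJ)/def2-SVP in the gas phase is 19.6 kcal/mol above the complex of the two partners, with N6-C1 at 2.35 Å (bond order 0.20), N7-C2 at 2.11 Å (0.30).

Where does the transition state lie? The transition state lies at 28% of the stretch of the path in which the bonds change.

How high does it stand? The climb comes out as a 19.8 kcal/mol barrier in electronic energy above the complex of the two partners at B3LYP-D3(BJ)/def2-SVP in the gas phase. Beside it stands a 24.8 kcal/mol barrier in electronic energy above the complex of the two partners at ωB97M-V/def2-TZVP//B3LYP-D3(BJ)/def2-SVP in the gas phase.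

How far have the two forming bonds come at that transition state, measured by bond order? The two forming bonds have made 22% of their change in bond order at the transition state, on average: by that measure (under 40% early, over 60% late) it is early; where it lies on the way, in per cent of the stretch, is another measure. The path has a single stage.

The pairs to read once more are N6 with C1 and N7 with C2. In the calculation, at 99% of the stretch of the path in which the bonds change the electronic energy at B3LYP-D3(BJ)/def2-SVP in the gas phase is 51.1 kcal/mol below the complex of the two partners, with N6-C1 at 1.48 Å (bond order 1.13), N7-C2 at 1.38 Å (1.29). The point at 99% of that stretch is not the path's end: its energy stands 12.1 kcal/mol above the minimum at the product end of the path. The step carries a -63.2 kcal/mol reaction energy in electronic energy between the minima at the two ends of the path at B3LYP-D3(BJ)/def2-SVP in the gas phase.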